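Read as drawn, the reaction `C1CC1[N+:1](=[CH2:9])[O-:8].C[C:4](C)=[CH:5][N+](=O)[O-]>>C[C:4]1(C)[O:8][N:1](C2CC2)[CH2:9][C@@H:5]1[N+](=O)[O-]` carries a cyclopropyl ring on N1, and N1 also bears O8 and the methylene carbon C9. On the other side, two methyl groups sit on C4, and a nitro group sits on the neighbouring C5. Partner A is `[CH2:9]=[N+:1]([O-:8])C1CC1`, which bears N1, O8 and C9, and partner B is `C[C:4](C)=[CH:5][N+](=O)[O-]`, which bears C4 and C5. As drawn, from left to right, this step is a 1,3-dipolar cycloaddition of a nitrone to an alkene. C9-C5 and O8-C4 are the two new bonds, so the product holds a ring of five atoms: C4, O8, N1, C9 and C5. C9-N1 drops to a single bond, and C5-C4 drops to a single bond. The path treated here is endo, with the nitro group as the reference.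

From these structures one would expect the oxygen of partner A to move ahead of its carbon. The forecaster judged partner A to be the electron-rich partner. It reasoned that the nitro group would polarize the alkene strongly. It inferred that C4 would be the electron-poor site that a nucleophile would attack. It concluded that O8-C4 should be further along than C9-C5 at the transition state. The forecaster argued that the two methyl groups on C4 would stretch the distance to O8 and raise the barrier. It expected C9-C5 to stay the longer of the two distances. The forecaster reasoned that a barrier counted from a complex should carry an entropic cost on top of the electronic one. It guessed a value for the barrier and for each of the two distances.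

The first questions at the saddle point concern the two new contacts. The optimised structure has lengths of 2.15 Å for C9-C5 and 1.99 Å for O8-C4 at the transition state. The forecast of 2.28 Å for C9-C5 turned out 0.13 Å too long, which counts as a hit. For the oxygen-carbon distance, the forecast of 2.05 Å for O8-C4 turned out 0.06 Å too long, which counts as a hit. In the finished ring the same two atom pairs appear with a C9-C5 distance of 1.53 Å at the product end of the path and an O8-C4 distance of 1.45 Å.

For what comes next, the bond orders are of Wiberg's kind, in the IAO basis and the charges are IAO charges, at B3LYP-D3(BJ)/def2-SVP. How far has each new bond come? The calculation finds C9-C5 with a bond order of 0.39 at the transition state, next to O8-C4 with a bond order of 0.41. Within the partners, the saddle point has C9-N1 with a bond order of 1.39, C5-C4 with a bond order of 1.32 and N1-O8 with a bond order of 1.18. Against the whole path, C9-C5 stands at 40% of its change in bond order, and O8-C4 stands at 44% of its change in bond order. As to the timing, the blind forecast that O8-C4 would be further along than C9-C5 at the transition state does not hold: at the transition state, O8-C4 and C9-C5 are about equally far along. Where between the two ends of the path does this structure lie? The two forming bonds have made 42% of their change in bond order on average at the transition state, and the transition state is central. How many stages does the path have? Along the path O8-C4 and C9-C5 change together, and along the path the bonds change in one stage.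

The last questions are how high the step climbs and where it ends. What follows is free energy (harmonic, 1 atm) at PBE0-D3(BJ)/def2-TZVP on geometries from B3LYP-D3(BJ)/def2-SVP in the gas phase, with each barrier counted from the complex of the two partners, wherever nothing else is named. The calculation gives a barrier that comes to 17.7 kcal/mol above the complex of the two partners, in free energy (harmonic, 1 atm) at PBE0-D3(BJ)/def2-TZVP//B3LYP-D3(BJ)/def2-SVP in the gas phase. The blind forecast of 24.0 kcal/mol for the barrier in free energy (harmonic, 1 atm) above the complex of the two partners at PBE0-D3(BJ)/def2-TZVP//B3LYP-D3(BJ)/def2-SVP in the gas phase turned out 6.3 kcal/mol too high. The path closes with a reaction energy of -18.9 kcal/mol between the minima at the two ends of the path, in free energy (harmonic, 1 atm) at PBE0-D3(BJ)/def2-TZVP//B3LYP-D3(BJ)/def2-SVP in the gas phase.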